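Which groups sit on and next to the reacting atoms? The drawn step answers: `CC(=O)OC[C@H]1[C@H](C)[C@@H:1]2[CH:2]=[N:4][C@@:9]1(C)[N:3]=[N:8]2>>CC(=O)OC[C@H]1[C@H](C)[CH:1]=[CH:2][N:4]=[C:9]1C.[N:8]#[N:3]`.

The step drawn here, read from left to right, is a retro-Diels-Alder loss of dinitrogen from the bicyclic adduct of an azine and an alkene.

What sits at each reacting carbon? C9 carries a methyl group and is bonded to N3, to N4 and to a ring carbon bearing an acetoxymethyl group, an acetate ester on a methylene carbon. C1 carries a hydrogen and is bonded to N8, to C2 and to a ring carbon bearing a methyl group.

How is the molecule on the left built? It is bicyclic, with C1 and C9 as its bridgeheads. Three bridges of two atoms join them: N8 and N3, linked by a double bond; C2 and N4, also linked by a double bond; and the two substituted ring carbons, linked by a single bond.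

What stands on the right? There are two molecules. One, `[N:8]#[N:3]`, is dinitrogen, made of N3 and N8. The other, `CC(=O)OC[C@@H]1C(C)=NC=C[C@H]1C`, has a six-membered ring of five carbons and one nitrogen.

Which bonds are gone? Two bonds break: C9-N3 and N8-C1.

Which bonds are new? No pair of atoms is bonded on the right that is unbonded on the left. The new feature is one of bond order. C1-C2 rises to a double bond, C9-N4 rises to a double bond, and C2-N4 drops to a single bond. N3-N8, a double bond on the left, is a triple bond on the right.

Reaction energies are differences between the separate, relaxed molecules of the two sides; all energies are electronic energies in the gas phase; the geometries come from B3LYP-D3(BJ)/def2-SVP and stay the same at both levels.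

At B3LYP-D3(BJ)/def2-SVP this step's reaction energy is -30.3 kcal/mol; at ωB97M-V/def2-TZVP it is -34.6 kcal/mol: the reaction energy shifts by -4.3 kcal/mol.

In this class, with 538 steps counted, the shift has a median of -3.1 kcal/mol, eight of ten from -3.6 kcal/mol to -2.4 kcal/mol; among those counted, this step lies under that span.

With a further step of this class in hand, the reaction energy at ωB97M-V/def2-TZVP is estimated as the one at B3LYP-D3(BJ)/def2-SVP less 3.1 kcal/mol; 0.7 kcal/mol is the margin, that span's farthest reach from its median; such a margin covers the move from one level to the other and says nothing of the error left at the second.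

This step by the rule: -30.3 kcal/mol less 3.1 kcal/mol comes to -33.4 kcal/mol, against -34.6 kcal/mol at ωB97M-V/def2-TZVP, a gap of 1.2 kcal/mol, outside the margin.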